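Question: for the rearrangement of `[H]/[N:3]=[N:6]\[O:4][CH2:8][CH:5]1C[CH2:1]1` to `[H]/[N:3]=[N+:6](\[O-:4])[CH2:1]C[CH:5]=[CH2:8]`, how high is the barrier of the single step at each of the levels of theory applied to it, and how high is the reaction energy?

Start with the bonds. C1-N6 forms. C5-C1 breaks, and with it the three-membered carbon ring of the starting material opens. C8-O4 breaks as well, so the oxygen atom O4 is released from its methylene carbon C8. C5-C8, drawn single in the starting material, rises to a double bond and becomes the terminal alkene of the product. In the product as drawn, N6 carries a formal positive charge and O4 a formal negative charge, while N3 keeps its hydrogen atom. The carbon chain has therefore been handed over from O4 to N6, and it is now attached through C1 where C8 held it at the start.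

At the saddle point, five of the six labelled atoms form a ring, and a bond that changes only in its computed order, N3-N6, lies outside that ring. The saddle point and the minima on both sides of it were optimised at B3LYP-D3(BJ)/def2-SVP in the gas phase; every other level enters as a single point on those structures.

What remains open is this: how high is the barrier at the level of the geometries, what do the two other levels give for it, and by how much does each differ from the first? A convention is needed before any energy is quoted: unless something else is named, an energy here is an electronic energy at B3LYP-D3(BJ)/def2-SVP in the gas phase, and a barrier is counted from the minimum at the reactant end of the path.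

As for the barriers, keeping the structures of the saddle point and of the minima on both sides as B3LYP-D3(BJ)/def2-SVP gave them, the barrier in electronic energy above the minimum at the reactant end of the path in the gas phase is 57.2 kcal/mol at B3LYP-D3(BJ)/def2-SVP, 69.5 kcal/mol at M06-2X/def2-TZVP and 66.9 kcal/mol at ωB97M-V/def2-TZVP.

Next come the reaction energies, in the same order of levels. The level of the geometries yields a -9.4 kcal/mol reaction energy in electronic energy between the minima at the two ends of the path at B3LYP-D3(BJ)/def2-SVP in the gas phase. The second level returns a -3.0 kcal/mol reaction energy in electronic energy between the minima at the two ends of the path at M06-2X/def2-TZVP//B3LYP-D3(BJ)/def2-SVP in the gas phase. From the third level comes a -4.6 kcal/mol reaction energy in electronic energy between the minima at the two ends of the path at ωB97M-V/def2-TZVP//B3LYP-D3(BJ)/def2-SVP in the gas phase.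

Finally, the shifts of the barrier against the level of the geometries. For the second level, in electronic energy in the gas phase, the change from B3LYP-D3(BJ)/def2-SVP to M06-2X/def2-TZVP//B3LYP-D3(BJ)/def2-SVP raises the barrier, counted from the minimum at the reactant end of the path, by 12.4 kcal/mol. For the third level, in electronic energy in the gas phase, the change from B3LYP-D3(BJ)/def2-SVP to ωB97M-V/def2-TZVP//B3LYP-D3(BJ)/def2-SVP raises the barrier, counted from the minimum at the reactant end of the path, by 9.7 kcal/mol.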